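Which bonds form and which break in each of the two reactions on the board today? The first reaction is `C[CH2:4][O:1][CH2:15][C:5]#[CH:14]>>C[CH:4]=[O:1].[CH2:14]=[C:5]=[CH2:15]`. Here C14-H4 forms, and C4-H4 and O1-C15 break. The second reaction is `O[c:2]1[n:3][n:7][o:8][n:9]1>>O[C:2]#[N:9].[N+:7](=[N-:3])=[O:8]`. Here C2-N3 and N9-O8 break, and the drawing shows no new link between atoms that started apart.

The first reaction starts from ethyl propargyl ether. Its oxygen, O1, carries an ethyl group on one side and a propargyl group on the other. On the ethyl side, C4 is the methylene carbon next to O1, with a methyl group as its other neighbour, and H4 is one of the hydrogens on C4. On the propargyl side, C15 is the methylene carbon next to O1, C5 is the inner carbon of the alkyne, and C14 is the terminal alkyne carbon, which carries a hydrogen of its own. Trace the atoms round and a loop appears: H4 goes from C4 to C14, and C14 is tied back through C5 and C15 to O1 and on to C4. At the transition state these reacting atoms form a ring of six atoms. Three bonds keep their atoms and change order. C4-O1 rises to a double bond, and that is the new carbonyl group. C15-C5 also rises to a double bond. C5-C14 drops from a triple to a double bond. What stands at the end is acetaldehyde, with the methyl group untouched and C4 as the aldehyde carbon, and allene, with C5 in the middle and C14 and C15 as its methylene ends. The alkyne and the ether link are gone, and a carbonyl group and a pair of adjacent double bonds stand in their place.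

The second reaction starts from a hydroxy oxatriazole. Its ring holds five atoms, in the order C2, N3, N7, O8, N9, with N9 joined back to C2. That makes one carbon, three nitrogens and one oxygen in the ring. C2 bears the hydroxy group, whose oxygen has no label and takes no part in the bonds that change. At the transition state the reacting atoms form a ring of five atoms. These are the ring atoms of the drawing. C2 and N9 stay joined and end up in cyanic acid, with the hydroxy group still on C2, and C2-N9 rises to a triple bond. N3, N7 and O8 stay joined in that order and end up in nitrous oxide, with N7 in the middle and O8 and N3 at the ends. O8-N7 and N7-N3 gain double-bond character. As drawn, that product carries a formal plus charge on N7 and a formal minus charge on N3.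

Read against each other, the drawings share some ground. Each breaks two bonds, and one of the two in each is a bond to oxygen. Each ends with a new multiple bond from carbon to a heteroatom, a carbonyl group in one and a carbon-nitrogen triple bond in the other. They part ways elsewhere. The first reaction starts as an open chain. Its hydrogens sit on the methyl group, on C4, on C15 and on C14. The second reaction starts as a ring, and its hydrogen stands on the hydroxy group alone, outside that ring. The ether has a carbon-carbon triple bond, and the oxatriazole has no carbon-carbon bond at all.

With the ether and the oxatriazole side by side, in the first reaction a hydrogen is among the atoms whose bonds form or break, in the second reaction none is; both start from one molecule and end as more than one; the two are paired because their electronic barriers lie within 5.0 kcal/mol, their heavy atoms within three, they share no molecule and are not of one class.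

Each barrier is counted from the minimum at the reactant end of the path; all stand at ωB97M-V/def2-TZVP on geometries from B3LYP-D3(BJ)/def2-SVP in the gas phase. Zero-point and thermal terms come from a frequency calculation at B3LYP-D3(BJ)/def2-SVP, at 298.15 K.

From electronic energy to free energy, the first reaction's barrier in kcal/mol reads 47.8 (electronic energy), 43.3 (zero-point energy added), 43.0 (enthalpy), 44.0 (free energy, harmonic, 1 atm), 43.7 (free energy, low modes after Grimme, 1 M).

The barrier of the second reaction, kind by kind, in kcal/mol: 47.1 (electronic energy), 45.0 (with zero-point energy), 45.5 (enthalpy), 44.4 (free energy, harmonic, 1 atm), 44.4 (free energy, low modes after Grimme, 1 M).

A move of the standard state from 1 atm to 1 M changes neither free-energy barrier: one species goes in and one saddle point comes out in each reaction. Apart from the standard state, the last step moves the first reaction's barrier by -0.3 and the second's by 0.0 kcal/mol: the low modes' treatment after Grimme.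

In electronic energy and in free energy (low modes after Grimme, 1 M) alike the two barriers lie within 1.0 kcal/mol of each other. Zero-point energy changes the first reaction's barrier less the second's by -2.4, the step to enthalpy by -0.8, the step to free energy by +2.1 and the last step by -0.3 kcal/mol: -1.4 kcal/mol in all, from +0.7 kcal/mol in electronic energy to -0.7 kcal/mol in free energy (low modes after Grimme, 1 M); a plus raises the first reaction's barrier against the second's. The largest of the four parts is that of zero-point energy; among pairs of this kind (a hydrogen at the changing bonds in one reaction alone; both from one molecule to more than one) chosen as this one is, computed alike, in which one step leads at all, it is that step in 81 of every 100; zero-point energy and the step to free energy pull against each other. Zero-point energy shifts the first reaction's barrier by -4.5 and the second reaction's by -2.1 kcal/mol; the lower of the two steps is the first reaction's.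

In the ether, C4-H4 sits on the methylene carbon of the ethyl group, right next to O1. As drawn, the first reaction starts with eight bonds to hydrogen, the second with one. The first reaction has eight modes above 2,500 cm-1 in the reactant and seven at the saddle point; the second has one and one; in both the first count equals the number of bonds to hydrogen atoms; C4-H4, the one bond to hydrogen that breaks in the first reaction, stands beside one such mode that is missing at its saddle point; the second reaction has no bond to hydrogen that breaks and keeps every such mode. The modes above 2,500 cm-1 move the first reaction's barrier by -4.3 and the second's by 0.0 kcal/mol: the first reaction's part is the lower; all other modes together move the first's by -0.2 and the second's by -2.1 kcal/mol. The zero-point step is the lower where a hydrogen is among the atoms whose bonds form or break, as in 82 of 100 pairs of this kind; here every pair of the kind is counted, whichever step leads, and only the two zero-point steps are compared. Stretches of bonds to hydrogen make up the modes above 2,500 cm-1; the first reaction's saddle point has one such stretch fewer than the reactant, that of the bond to hydrogen that breaks, and that stretch's zero-point energy comes off the barrier; of the gap of 4.3 kcal/mol that the modes above 2,500 cm-1 put between the two zero-point steps, all other modes together close 1.9 kcal/mol again.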